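I start with the ring of the reacting atoms at the saddle point of `C[C:1]1=[CH:6][CH:9]=[CH:2]CC1.C[C:5]#[C:8]C=O>>C[C@:1]12CC[C@H:2]([CH:9]=[CH:6]1)[C:5](C)=[C:8]2C=O`. It has six atoms: C1, C6, C9, C2, C5 and C8. Now I read the structures. In `C[C:1]1=[CH:6][CH:9]=[CH:2]CC1`, C1 carries the methyl group. The double bonds there are C1-C6 and C9-C2. In `C[C:5]#[C:8]C=O`, C8 carries the aldehyde group and C5 carries a methyl group. The triple bond is C8-C5. Two bonds form. C1-C8 is a new bond. C2-C5 is a new bond. C6-C9 rises to a double bond. C1-C6 drops to a single bond. C9-C2 drops to a single bond. C8-C5 is a double bond in `CC1=C(C=O)[C@]2(C)C=C[C@H]1CC2`.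

The step drawn here, read from left to right, is a Diels-Alder reaction with an alkyne as the dienophile. Turning an acyl group about its bond to the alkyne carbon can give more than one saddle point, and only one of them is given here, so its barrier is not shown to be the lowest; a check of eight reactions of amide, aldehyde, trifluoromethyl ketone and diester alkynes (b3lyp-d3bj with def2-svp, up to five starts each) found two to four, the two lowest about the same in height on six, close on two.

Now the energies. The saddle point and the minima on both sides were optimised at B3LYP-D3(BJ)/def2-SVP in the gas phase. Every other level is a single point on those structures. How high is the barrier at the geometry's own level? What is the reaction energy there? How far from that barrier does each other level stand? Energies are given in electronic energy at B3LYP-D3(BJ)/def2-SVP in the gas phase and a barrier is counted from the separated molecules, unless something else is named. For the geometry's own level, the calculation gives a 9.3 kcal/mol barrier at B3LYP-D3(BJ)/def2-SVP in the gas phase, in electronic energy, above the separated molecules. Beside it stands a reaction energy of -51.4 kcal/mol at B3LYP-D3(BJ)/def2-SVP in the gas phase, in electronic energy, between the separate, relaxed molecules of the two sides.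

I take the remaining levels by name, one functional after another and one basis set after another. My first stop has an 8.2 kcal/mol barrier at B3LYP-D3(BJ)/6-31G(d)//B3LYP-D3(BJ)/def2-SVP in the gas phase, in electronic energy, above the separated molecules. With it comes a reaction energy of -51.3 kcal/mol at B3LYP-D3(BJ)/6-31G(d)//B3LYP-D3(BJ)/def2-SVP in the gas phase, in electronic energy, between the separate, relaxed molecules of the two sides. What is the shift? With B3LYP-D3(BJ)/def2-SVP as the reference, B3LYP-D3(BJ)/6-31G(d)//B3LYP-D3(BJ)/def2-SVP gives a barrier, counted from the separated molecules, that is 1.1 kcal/mol lower, in electronic energy in the gas phase.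

I commit to the next basis set. There I find a 13.0 kcal/mol barrier at B3LYP-D3(BJ)/def2-TZVP//B3LYP-D3(BJ)/def2-SVP in the gas phase, in electronic energy, above the separated molecules. The step then carries a reaction energy of -43.4 kcal/mol at B3LYP-D3(BJ)/def2-TZVP//B3LYP-D3(BJ)/def2-SVP in the gas phase, in electronic energy, between the separate, relaxed molecules of the two sides. And the shift here? With B3LYP-D3(BJ)/def2-SVP as the reference, B3LYP-D3(BJ)/def2-TZVP//B3LYP-D3(BJ)/def2-SVP gives a barrier, counted from the separated molecules, that is 3.7 kcal/mol higher, in electronic energy in the gas phase.

Now I turn to the other functional and take its three basis sets in turn. The first of them yields a 14.0 kcal/mol barrier at M06-2X/6-31G(d)//B3LYP-D3(BJ)/def2-SVP in the gas phase, in electronic energy, above the separated molecules. Its companion is a reaction energy of -53.9 kcal/mol at M06-2X/6-31G(d)//B3LYP-D3(BJ)/def2-SVP in the gas phase, in electronic energy, between the separate, relaxed molecules of the two sides. How far does this barrier stand from the reference? With B3LYP-D3(BJ)/def2-SVP as the reference, M06-2X/6-31G(d)//B3LYP-D3(BJ)/def2-SVP gives a barrier, counted from the separated molecules, that is 4.7 kcal/mol higher, in electronic energy in the gas phase.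

On to the second basis set. The calculation arrives at a 15.8 kcal/mol barrier at M06-2X/6-311+G(d,p)//B3LYP-D3(BJ)/def2-SVP in the gas phase, in electronic energy, above the separated molecules. Alongside it I write down a reaction energy of -49.7 kcal/mol at M06-2X/6-311+G(d,p)//B3LYP-D3(BJ)/def2-SVP in the gas phase, in electronic energy, between the separate, relaxed molecules of the two sides. Which shift goes with it? With B3LYP-D3(BJ)/def2-SVP as the reference, M06-2X/6-311+G(d,p)//B3LYP-D3(BJ)/def2-SVP gives a barrier, counted from the separated molecules, that is 6.5 kcal/mol higher, in electronic energy in the gas phase.

One level remains. Its barrier entry is a 17.4 kcal/mol barrier at M06-2X/def2-TZVP//B3LYP-D3(BJ)/def2-SVP in the gas phase, in electronic energy, above the separated molecules. Its entry for the whole step is a reaction energy of -47.1 kcal/mol at M06-2X/def2-TZVP//B3LYP-D3(BJ)/def2-SVP in the gas phase, in electronic energy, between the separate, relaxed molecules of the two sides. And the last shift? With B3LYP-D3(BJ)/def2-SVP as the reference, M06-2X/def2-TZVP//B3LYP-D3(BJ)/def2-SVP gives a barrier, counted from the separated molecules, that is 8.1 kcal/mol higher, in electronic energy in the gas phase.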